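`O=[C:7]1[CH:6]=[C:8](C(F)F)[C@H:3]1Cl`

Which bonds have to be made and broken, among C7-C3, C7-C6, C8-C3 and C6-C8, in `O=[C:7]1[CH:6]=[C:8](C(F)F)[C@H:3]1Cl>>O=[C:7]=[CH:6]/[C:8](C(F)F)=[CH:3]/Cl`? As drawn, from left to right, this step is an electrocyclic ring opening of a cyclobutenone to a vinylketene.

What does the reactant hold? Its ring has four carbon atoms: C7, C6, C8 and C3. C7 is the ketone carbon and bears the oxygen by a double bond. C6 bears one hydrogen and is joined to C8 by the double bond of the ring. C8 carries the difluoromethyl group. C3 bears one hydrogen and the chlorine, is drawn as a stereocentre, and is linked by single bonds to C8 and to C7.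

Which bond is lost? C7-C3 breaks. This is the single bond between the ketone carbon and the carbon that bears the chlorine, and the four-membered ring opens with it. The drawing shows no new bond between atoms that stand apart in the reactant.

What happens to the other three bonds? C7-C6 rises to a double bond. C8-C3 rises to a double bond. C6-C8 drops to a single bond.

What is new in the product? The chain is open, and C7 now bears two double bonds, one to oxygen and one to C6. C3 is now an alkene carbon and no longer a stereocentre; its chlorine is drawn trans to C6 across C8-C3.

Both barriers are electronic energies in the gas phase, counted from the minimum at the reactant end of the path, on geometries from B3LYP-D3(BJ)/def2-SVP. This step's barrier is 21.3 kcal/mol at B3LYP-D3(BJ)/def2-SVP and 24.8 kcal/mol at ωB97M-V/def2-TZVP: it moves by +3.5 kcal/mol. The 91 steps of its class computed alike show +4.1 kcal/mol in the median for that change, eight of ten between +2.9 kcal/mol and +5.2 kcal/mol: this step lies inside that span. What to allow for on a next step of this class computed alike: 1.2 kcal/mol around the barrier at B3LYP-D3(BJ)/def2-SVP with the class's median added, as in eight of ten or more of these steps. Tried on this step: 25.4 kcal/mol expected, 24.8 kcal/mol found at ωB97M-V/def2-TZVP: off by 0.6 kcal/mol, inside the allowance.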